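The bonds to be made and broken stand at the named atoms of `C[C@@H:1](c1ncco1)[OH:5].C/[CH:7]=[N:4]/C>>C[C:1](c1ncco1)=[O:5].C[CH2:7][NH:4]C`. The step drawn here, read from left to right, is an uncatalysed transfer of two hydrogens from an alcohol to an imine. The alcohol `C[C@H:1]([OH:5])c1ncco1` is a secondary alcohol. Its carbon C1 carries four different groups and is a stereocentre: a methyl group, hydrogen H1, oxygen O5 and an oxazole ring. Oxygen O5 bears H5. The oxazole is a five-membered ring of three carbons, one nitrogen and one oxygen, and it is bonded to C1 through the ring carbon that lies between the ring nitrogen and the ring oxygen. None of its atoms carries a label. The imine `C/[CH:7]=[N:4]/C` is drawn as the E isomer. Its carbon C7 carries a methyl group and a single hydrogen and is double-bonded to N4, and N4 carries a methyl group. Four bonds to hydrogen are involved. H1-C1 breaks and H1-C7 forms, so H1 passes from carbon to carbon. O5-H5 breaks and H5-N4 forms, so H5 passes from oxygen to nitrogen. C1-O5 rises to a double bond. C7-N4 drops to a single bond. The oxazole ring and the three methyl groups keep their bonds as drawn. The products are the ketone `C[C:1](=[O:5])c1ncco1`, in which C1 bears the methyl group, the oxazole ring and the doubly bonded O5 and is not a stereocentre, and the secondary amine `C[CH2:7][NH:4]C`, in which C7 bears a methyl group, two hydrogens and N4, while N4 bears the former H5, a methyl group and the new ethyl group. Electronic energies in the gas phase, barriers from the separated molecules; both levels on geometries from B3LYP-D3(BJ)/def2-SVP. 26.1 kcal/mol at B3LYP/def2-SVP, 18.4 kcal/mol at B3LYP-D3(BJ)/def2-SVP: this step's barrier moves by -7.7 kcal/mol between the two. The class's own record, 92 steps computed alike: a median move of -6.3 kcal/mol, eight of ten from -7.8 kcal/mol to -5.1 kcal/mol: this step lies inside that span. The barrier at B3LYP/def2-SVP with the class's median added came within 1.5 kcal/mol of the barrier at B3LYP-D3(BJ)/def2-SVP in eight of ten or more of these steps: allow for as much on a next step of the class. For this step too the sum came within the allowance: 19.8 kcal/mol, 1.4 kcal/mol from its barrier at B3LYP-D3(BJ)/def2-SVP; without the median added the miss is 7.7 kcal/mol; this step is itself among the 92 steps counted. This step's barrier is better taken from ωB97M-V/def2-TZVP, which on the same geometries gives 29.2 kcal/mol.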